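Take the reaction as drawn, `CC(C)/[CH:9]=[S+:8]/[O-:6].FC(F)(F)[C:4]#[CH:1]>>CC(C)[C@H:9]1[S:8][O:6][CH:1]=[C:4]1C(F)(F)F`, and start with what sits on the reacting atoms. C9 carries an isopropyl group and one hydrogen, and it is double-bonded to S8. S8 bears the formal plus charge and holds O6, which bears the formal minus charge. On the other molecule, C4 carries the trifluoromethyl group and C1 carries a hydrogen.

What has to happen? C9-C4 forms and O6-C1 forms, so C9, S8, O6, C1 and C4 end up in a five-membered ring. The isopropyl group on C9 and the trifluoromethyl group on C4 then stand on neighbouring ring atoms. C9-S8 drops to a single bond, and the C4-C1 triple bond is drawn as a double bond in the product. As drawn, from left to right, this step is a 1,3-dipolar cycloaddition of a sulfine (a thiocarbonyl oxide) to an alkyne.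

Where does the calculation begin? The saddle point and the minima on both sides were optimised at B3LYP-D3(BJ)/def2-SVP, and every other level here is a single point on those geometries. At the saddle point, the reacting atoms form a ring of five atoms. So how high is the barrier to this step, and how far does the number shift from one level to another? To fix the terms, what follows is electronic energy at B3LYP-D3(BJ)/def2-SVP in the gas phase wherever nothing else is named, with each barrier counted from the separated molecules.

Take the shifts now, beginning with the two levels that share a functional. Going from B3LYP-D3(BJ)/def2-SVP to M06-2X/6-31G(d)//B3LYP-D3(BJ)/def2-SVP, in electronic energy in the gas phase, raises the barrier, counted from the separated molecules, by 3.2 kcal/mol. The same functional with the other basis set comes next. Going from B3LYP-D3(BJ)/def2-SVP to M06-2X/def2-TZVP//B3LYP-D3(BJ)/def2-SVP, in electronic energy in the gas phase, raises the barrier, counted from the separated molecules, by 11.4 kcal/mol. Two levels remain, each with another functional on that second basis set. Going from B3LYP-D3(BJ)/def2-SVP to PBE0-D3(BJ)/def2-TZVP//B3LYP-D3(BJ)/def2-SVP, in electronic energy in the gas phase, raises the barrier, counted from the separated molecules, by 8.7 kcal/mol. Going from B3LYP-D3(BJ)/def2-SVP to ωB97M-V/def2-TZVP//B3LYP-D3(BJ)/def2-SVP, in electronic energy in the gas phase, raises the barrier, counted from the separated molecules, by 11.2 kcal/mol.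

And the barriers themselves? You begin from a barrier in electronic energy above the separated molecules at B3LYP-D3(BJ)/def2-SVP in the gas phase that comes to 5.0 kcal/mol. The first single point gives a barrier in electronic energy above the separated molecules at M06-2X/6-31G(d)//B3LYP-D3(BJ)/def2-SVP in the gas phase that comes to 8.2 kcal/mol. Next stands a barrier in electronic energy above the separated molecules at M06-2X/def2-TZVP//B3LYP-D3(BJ)/def2-SVP in the gas phase that comes to 16.5 kcal/mol. The third single point brings a barrier in electronic energy above the separated molecules at PBE0-D3(BJ)/def2-TZVP//B3LYP-D3(BJ)/def2-SVP in the gas phase that comes to 13.7 kcal/mol. The final one yields a barrier in electronic energy above the separated molecules at ωB97M-V/def2-TZVP//B3LYP-D3(BJ)/def2-SVP in the gas phase that comes to 16.2 kcal/mol.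

Now the two ends of the step: what separates the starting molecules from the ring product? The calculation puts the step at a reaction energy of -75.5 kcal/mol in electronic energy between the separate, relaxed molecules of the two sides at B3LYP-D3(BJ)/def2-SVP in the gas phase. In the same order of levels, you then have a reaction energy of -78.8 kcal/mol in electronic energy between the separate, relaxed molecules of the two sides at M06-2X/6-31G(d)//B3LYP-D3(BJ)/def2-SVP in the gas phase and a reaction energy of -61.4 kcal/mol in electronic energy between the separate, relaxed molecules of the two sides at M06-2X/def2-TZVP//B3LYP-D3(BJ)/def2-SVP in the gas phase. The remaining two entries are a reaction energy of -63.1 kcal/mol in electronic energy between the separate, relaxed molecules of the two sides at PBE0-D3(BJ)/def2-TZVP//B3LYP-D3(BJ)/def2-SVP in the gas phase and a reaction energy of -61.2 kcal/mol in electronic energy between the separate, relaxed molecules of the two sides at ωB97M-V/def2-TZVP//B3LYP-D3(BJ)/def2-SVP in the gas phase.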